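A benzene ring and a pyrazole are joined by a single bond from a ring carbon to a pyrazole nitrogen, and the pyrazole is fused along one edge to a piperidinone ring. The benzene ring also bears a primary carboxamide and, on the neighbouring ring carbon, an amino group with a methoxypropyl chain.

`c1(c(cc(-n2c3c(C([CH2:2][N:4]([C:7]([NH2:5])=[O:3])[CH2:6]3)=O)c(n2)C)cc1)NCCCOC)C(N)=O`

The moving part is C7-N4, which ties the carbonyl carbon of the terminal urea to the ring nitrogen. No bond forms or breaks: this is a turn about the carbon-nitrogen bond in a urea. In the ring, N4 sits between methylenes C6 and C2; C6 is bonded to the pyrazole and C2 to the ketone carbon, while C7 carries O3 and N5. The neural network potential OrbMol v2 produced the coordinates and energies.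

The forecaster read the axis as the link between the urea carbonyl carbon and a ring nitrogen carrying two methylene groups, and traced its partial double bond to donation from the lone pair of N4 into the carbonyl. That donation was shared with the terminal nitrogen N5 and was therefore weaker than in an amide, which pointed to a moderate barrier, trimmed a little by the ketone drawing density from N4. Ring constraint seemed minor, as the whole ring was thought to swing as a unit. At the top of the barrier the forecaster pictured the ring plane roughly perpendicular to the urea plane, with N4 pyramidalizing as its lone pair left conjugation, N5 donating more strongly in compensation and the axis stretching. The starting and final forms were taken as pseudo-mirror images, differing only in which methylene faced O3. With C6 beside O3, N5-H5 lay toward the ketone and could feel a weak electrostatic attraction, while in the final form O3 faced the more acidic hydrogens of C2 but the urea dipole aligned less well with the ketone dipole. These effects were judged to cancel almost entirely, leaving the final form a little above the starting form.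

The potential was fitted to ωB97M-V in def2-TZVPD. The side of O3 is held by C6 in the starting form and by C2 in the final form. Gas-phase electronic energy is meant, measured from the first minimum. The path from the first minimum crosses a barrier of 9.5 kcal/mol. The path was traced from one initial conformer. For the barrier the guess stood at 10.5 kcal/mol, 1.0 kcal/mol too high. The second minimum sits 1.5 kcal/mol above the first. On end minus start the forecaster gave 0.4 kcal/mol, which is 1.1 kcal/mol too low. The same path carries a barrier of 8.0 kcal/mol for the way back. Just one of the two paths over the top was computed.

At the top of the barrier C6 and C2 straddle the carbonyl plane and lean toward O3. In the starting form the dihedral angle O3-C7-N4-C6 is about -10°, at the top of the barrier 64°, in the final form about 145°. The dihedral angle O3-C7-N4-C2 reads -63° at the top of the barrier, against about -155° in the starting form and about 5° in the final form. C7-N4 is 1.39 Å in the starting form, 1.45 Å at the top of the barrier and 1.39 Å in the final form. For the axis at the saddle point the guess, 1.45 Å, equals what was computed. The sum of the three bond angles at N4 goes from 350° in the starting form to about 335° at the top of the barrier and to 349° in the final form. C7-O3 is 1.22 Å in the starting form, 1.21 Å at the top of the barrier and 1.21 Å in the final form. C7-N5 passes from 1.37 Å in the starting form to 1.35 Å at the top of the barrier and to 1.38 Å in the final form. C7-N5 turns as well on the way. The twist about C7-N5 (zero when flat) moves from about 25° through about 0° at the top of the barrier to about 35°.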